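`C[N:7]1[C:9](=[O:5])[C:6](=O)[C:8](Cl)=[C:1]1C1CC1`

I start with the bonds: N7-C9 and C9-C6 have to break in `C[N:7]1[C:9](=[O:5])[C:6](=O)[C:8](Cl)=[C:1]1C1CC1>>C/[N:7]=[C:1](\C1CC1)[C:8](Cl)=[C:6]=O.[C-:9]#[O+:5]`. I see no new bond drawn between atoms that were apart. The reactant is a five-membered ring with a methyl group on nitrogen, a chlorine and a cyclopropyl group. C9 carries O5. With both of its ring bonds gone, that pair leaves as carbon monoxide, `[C-:9]#[O+:5]`. C9-O5 is drawn double on the left and triple on the right. The ring is open now, and I follow the atoms that stay. N7-C1 rises to a double bond. C8-C1 drops to a single bond. C6-C8 rises to a double bond. C6 keeps its oxygen, so it ends with two double bonds.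

As drawn, from left to right, this step is a loss of carbon monoxide from a pyrrole-2,3-dione to an imidoylketene.

What is still open? How high is the saddle point on this path? From where do I count it? How does the number depend on the level? Where does the step end?

I need an energy now. Energies are given in electronic energy at ωB97M-V/def2-TZVP//B3LYP-D3(BJ)/def2-SVP in the gas phase and a barrier is counted from the reactant at its lowest located minimum, unless something else is named. The saddle point stands at a 49.7 kcal/mol barrier above the reactant at its lowest located minimum, in electronic energy at ωB97M-V/def2-TZVP//B3LYP-D3(BJ)/def2-SVP in the gas phase.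

That is one starting point. The reactant end of the path has a minimum of its own, and I count from there next. Counting from it, I get a 49.1 kcal/mol barrier above the minimum at the reactant end of the path, in electronic energy at ωB97M-V/def2-TZVP//B3LYP-D3(BJ)/def2-SVP in the gas phase.

Now I keep the geometries and turn to the level. On the geometries optimised at B3LYP-D3(BJ)/def2-SVP, the saddle point's and those of the minima on both sides, the barrier in electronic energy above the reactant at its lowest located minimum in the gas phase comes to 53.0 kcal/mol at B3LYP-D3(BJ)/def2-SVP, 50.2 kcal/mol at M06-2X/def2-TZVP, 61.4 kcal/mol at PBE0-D3(BJ)/def2-SVP and 49.7 kcal/mol at ωB97M-V/def2-TZVP.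

Two of these I set against the level of the geometries. In the first comparison, set against B3LYP-D3(BJ)/def2-SVP, M06-2X/def2-TZVP//B3LYP-D3(BJ)/def2-SVP lowers the barrier, counted from the reactant at its lowest located minimum, by 2.8 kcal/mol; both barriers are in electronic energy in the gas phase. In the second comparison, set against B3LYP-D3(BJ)/def2-SVP, PBE0-D3(BJ)/def2-SVP//B3LYP-D3(BJ)/def2-SVP raises the barrier, counted from the reactant at its lowest located minimum, by 8.4 kcal/mol; both barriers are in electronic energy in the gas phase.

Where does the step lead? The step has a reaction energy of 35.4 kcal/mol between the minima at the two ends of the path, in electronic energy at ωB97M-V/def2-TZVP//B3LYP-D3(BJ)/def2-SVP in the gas phase. I also get a reaction energy of 44.1 kcal/mol between the minima at the two ends of the path, in electronic energy at B3LYP-D3(BJ)/def2-SVP in the gas phase.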